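The forecaster had only the drawings: the two reactants, `CC1(C)[CH2:4][CH:7]1[CH3:1]` and `[NH:5]=[CH2:6]`, the product `CC(C)([CH2:4][NH:5][CH3:6])[CH:7]=[CH2:1]`, and the list of bonds that change. No geometry of the saddle point and no energy was on view.

The drawings say this much. In the first reactant a ring of three carbons holds C4, C7 and a carbon with two methyl groups, and C7 bears the methyl carbon C1 with its hydrogen H1. The second reactant is a small imine, N5 doubly bonded to C6. In the product C4 is bonded to N5, the former H1 is bonded to C6, and the small ring is gone. Two bonds form, C6-H1 and C4-N5. Two bonds break, C1-H1 and C4-C7. C7-C1 rises to a double bond, and C6-N5 drops to a single bond. The reacting atoms H1, C1, C7, C4, N5 and C6 form a ring of six atoms at the transition state.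

The forecaster reasoned that the small ring would play the part of the alkene in an ene reaction, with the imine as its partner. It reasoned that opening the ring and trading the imine double bond for a new carbon-nitrogen single bond and a carbon-carbon double bond should release a good deal of energy. On that ground the forecaster expected an early transition state. H1 was expected to sit fairly close to C1, and the contact between C4 and N5 was expected to be long. On the barrier the forecaster argued that breaking a carbon-carbon single bond should cost more than engaging a double bond. It thought that opening the small ring would keep the cost below that of an ordinary hydrocarbon.

The energies are electronic energies at B3LYP-D3/TZVP in the gas phase, each side as the set optimised it, each molecule on its own: the energies and the saddle point come from the RGD1 data set, which assigned the saddle point to this reaction with a trained classifier and reports no path followed from it at a DFT level. Ours are the bond orders (Wiberg, IAO basis) and the IAO charges, at B3LYP-D3(BJ)/def2-SVP on the set's geometries.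

Begin with the hydrogen. The optimised saddle point has a C6-H1 distance of 1.31 Å at the transition state, beside a C1-H1 distance of 1.42 Å. H1 thus sits further from C1 than the forecaster expected, and is nearer to C6. The forecast of 1.40 Å for C6-H1 is 0.09 Å longer than the calculated value and counts as a hit.

Next the heavy atoms. Between carbon and nitrogen the calculation finds a C4-N5 distance of 2.21 Å, and the ring bond shows a C4-C7 distance of 2.06 Å. On the new carbon-nitrogen contact: the forecast of 2.10 Å for C4-N5 is 0.11 Å shorter than the calculated value and counts as a hit.

Lengths of different kinds of bond are hard to set side by side, and bond orders help here. The bond order of C6-H1 at the transition state, 0.51, is larger than that of C4-N5, 0.44. The bond order of C1-H1 at the transition state, 0.41, and that of C4-C7, 0.44, are about the same. The two bonds that only change their order show a bond order of 1.41 for C7-C1 at the transition state and a bond order of 1.40 for C6-N5.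

How far has each bond come? C6-H1 stands at 55% of its change in bond order, and C4-N5 stands at 43% of its change in bond order. For the two breaking bonds, C1-H1 stands at 58% of its change in bond order, and C4-C7 stands at 55% of its change in bond order. At the transition state, C6-H1, C1-H1 and C4-C7 are about equally far along. Over the set, the four forming and breaking bonds have made 53% of their change in bond order on average at the transition state. The blind forecast that the transition state would be early does not hold: the saddle point is central.

Now the energies. The product side comes with a reaction energy that comes to -20.3 kcal/mol. For the way back there is a reverse barrier above the product that comes to 83.2 kcal/mol. In the forward direction the computed result is a 62.8 kcal/mol barrier above the separate reactants. As for the height of the climb, the blind forecast of 39.0 kcal/mol for the barrier lies 23.8 kcal/mol under the calculated value.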